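Look at the groups first: in `F/[CH:5]=[CH:1]/[CH:8]=[CH2:3]` a fluorine sits on C5 and C3 is a bare methylene end, while in `C1COC([CH:6]=[O:9])O1` the aldehyde carbon C6 carries a cyclic acetal. Drawn whole, the step is `F/[CH:5]=[CH:1]/[CH:8]=[CH2:3].C1COC([CH:6]=[O:9])O1>>F[C@H:5]1[CH:1]=[CH:8][CH2:3][O:9][C@H:6]1C1OCCO1`. What has to change? Two bonds form, C5-C6 and C3-O9, and the atoms C5, C1, C8, C3, O9 and C6 end up in one ring of six atoms. C6-O9 drops to a single bond, as do C5-C1 and C8-C3, while C1-C8 rises to a double bond. The path taken here is the endo one. The step drawn here, read from left to right, is a hetero-Diels-Alder reaction of a diene with a heterodienophile.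

How high should the barrier be? The forecaster reasoned that an aldehyde with no Lewis acid would be a sluggish partner for a neutral diene. It thought the acetal group only mildly withdrawing. The diene would also have to adopt the s-cis conformation at some cost, and that cost would count in the barrier. The forecaster expected a barrier above that of an all-carbon reaction with an activated dienophile. And the overall step? The forecaster reasoned that trading two pi bonds for two sigma bonds would pay. The gain should be smaller for a carbon-oxygen double bond than in the all-carbon case, and the lost conjugation of the diene should trim it further.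

So where do you stand once the saddle point is in hand? What follows is electronic energy at ωB97M-V/def2-TZVP on geometries from B3LYP-D3(BJ)/def2-SVP in the gas phase, with each barrier counted from the separated molecules, wherever nothing else is named. The calculation arrives at a barrier of 20.8 kcal/mol above the separated molecules, in electronic energy at ωB97M-V/def2-TZVP//B3LYP-D3(BJ)/def2-SVP in the gas phase. The blind forecast of 30.0 kcal/mol for the barrier in electronic energy above the separated molecules at ωB97M-V/def2-TZVP//B3LYP-D3(BJ)/def2-SVP in the gas phase lies 9.2 kcal/mol over the calculated value.

Now keep the saddle point and change the kind of energy. With zero-point energy you find a barrier of 23.0 kcal/mol above the separated molecules, in electronic energy with zero-point energy at ωB97M-V/def2-TZVP//B3LYP-D3(BJ)/def2-SVP in the gas phase. Enthalpy brings a barrier of 21.9 kcal/mol above the separated molecules, in enthalpy at ωB97M-V/def2-TZVP//B3LYP-D3(BJ)/def2-SVP in the gas phase. Free energy brings a barrier of 36.8 kcal/mol above the separated molecules, in free energy (harmonic, 1 atm) at ωB97M-V/def2-TZVP//B3LYP-D3(BJ)/def2-SVP in the gas phase. With the low modes treated after Grimme, you have a barrier of 37.1 kcal/mol above the separated molecules, in free energy (low modes after Grimme, 1 atm) at ωB97M-V/def2-TZVP//B3LYP-D3(BJ)/def2-SVP in the gas phase.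

What is a standard state? It is the fixed pressure or fixed concentration at which each species is taken when its free energy is counted, and for dissolved species that is the molar concentration. On that footing the harmonic treatment gives a barrier of 34.9 kcal/mol above the separated molecules, in free energy (harmonic, 1 M) at ωB97M-V/def2-TZVP//B3LYP-D3(BJ)/def2-SVP in the gas phase. The low-mode treatment gives a barrier of 35.2 kcal/mol above the separated molecules, in free energy (low modes after Grimme, 1 M) at ωB97M-V/def2-TZVP//B3LYP-D3(BJ)/def2-SVP in the gas phase.

Next, hold the structures still and change the method. Keeping the structures of the saddle point and of the minima on both sides as B3LYP-D3(BJ)/def2-SVP gave them, the barrier in electronic energy above the separated molecules in the gas phase is 14.0 kcal/mol at B3LYP-D3(BJ)/def2-SVP, 12.5 kcal/mol at PBE0-D3(BJ)/def2-SVP, 21.0 kcal/mol at ωB97X-D/6-311+G(d,p), 17.8 kcal/mol at ωB97X-D/def2-SVP and 20.8 kcal/mol at ωB97M-V/def2-TZVP. Taking one method at a time, in electronic energy in the gas phase, the change from B3LYP-D3(BJ)/def2-SVP to PBE0-D3(BJ)/def2-SVP//B3LYP-D3(BJ)/def2-SVP lowers the barrier, counted from the separated molecules, by 1.5 kcal/mol. Next, in electronic energy in the gas phase, the change from B3LYP-D3(BJ)/def2-SVP to ωB97X-D/def2-SVP//B3LYP-D3(BJ)/def2-SVP raises the barrier, counted from the separated molecules, by 3.8 kcal/mol. Finally, in electronic energy in the gas phase, the change from B3LYP-D3(BJ)/def2-SVP to ωB97X-D/6-311+G(d,p)//B3LYP-D3(BJ)/def2-SVP raises the barrier, counted from the separated molecules, by 7.0 kcal/mol.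

Where does the step lead? The path ends at a -21.7 kcal/mol reaction energy between the minima at the two ends of the path, in electronic energy at B3LYP-D3(BJ)/def2-SVP in the gas phase. The calculation also has a -23.0 kcal/mol reaction energy between the minima at the two ends of the path, in electronic energy at ωB97M-V/def2-TZVP//B3LYP-D3(BJ)/def2-SVP in the gas phase. The two sides stand at a -28.9 kcal/mol reaction energy between the separate, relaxed molecules of the two sides, in electronic energy at ωB97M-V/def2-TZVP//B3LYP-D3(BJ)/def2-SVP in the gas phase. The blind forecast of -16.0 kcal/mol for the reaction energy in electronic energy between the separate, relaxed molecules of the two sides at ωB97M-V/def2-TZVP//B3LYP-D3(BJ)/def2-SVP in the gas phase lies 12.9 kcal/mol over the calculated value.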